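Same starting ring, two products. The E-imine path begins at `C1=N[C@H](c2ccco2)C1`, a four-membered ring with one nitrogen and a furan ring on the saturated carbon beside that nitrogen. The Z-imine path begins at `C1=N[C@@H](c2ccco2)C1`, the same ring drawn with the opposite hand at that carbon. The two drawings are mirror images, and either enantiomer can take either path. The end points are `C=C/N=C/c1ccco1` and `C=C/N=C\c1ccco1`.

With labels, the E-imine step is `c1coc([C@H:8]2[N:1]=[CH:5][CH2:3]2)c1>>c1coc(/[CH:8]=[N:1]/[CH:5]=[CH2:3])c1`. Going round the ring: N1, C5, C3, C8, then back to N1. C3-C8 breaks, so the ring opens. C3-C5 rises to a double bond, N1-C8 rises to a double bond, and C5-N1 drops to a single bond. No hydrogen changes its carbon between the drawn structures. The chain runs C3, C5, N1, C8, with a vinyl group on N1 and the furan ring on C8. Both paths have this one list of bond changes. The fork lies at N1-C8: the vinyl group and the furan ring stand on opposite sides of it in the E-imine and on one side of it in the Z-imine.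

Open questions for later me. Where does each saddle point lie between ring and chain? How high is each barrier? Does the charge on C8, the carbon carrying the furan ring, differ between the two saddle points? What is the reaction energy on each path?

A note on terms for the bonds and atoms: charges are IAO charges and bond orders are Wiberg bond orders in the IAO basis, at B3LYP-D3(BJ)/def2-SVP. Each path takes the ring through one saddle point on the way to its chain, and in the calculation the transition state is central in both paths.

Now the heights, with the convention written down once: unless something else is named, an energy here is an electronic energy at ωB97M-V/def2-TZVP on geometries from B3LYP-D3(BJ)/def2-SVP in the gas phase, and a barrier is counted from the reactant at its lowest located minimum. Each path has its own barrier from its ring, and from the E-imine path to the Z-imine path the barrier in electronic energy above the reactant at its lowest located minimum at ωB97M-V/def2-TZVP//B3LYP-D3(BJ)/def2-SVP in the gas phase goes up by 9.7 kcal/mol, from 29.6 kcal/mol to 39.3 kcal/mol. With that gap on the page, the E-imine path is favoured over the Z-imine path, of the paths computed.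

Next, what sets the two saddle points apart. C8 stands at one end of the breaking bond and carries the furan ring, so its charge is the place to look. In the optimised structures, the charge on C8 at the Z-imine transition state, 0.04 e, is more positive than that at the E-imine transition state, 0.01 e. The breaking bond itself and its other end get one line: the two paths are about the same in the share of its change in bond order that C3-C8 has made and the charge on C3, all at the transition state.

Beyond the saddle point each path ends at its open chain, and the two chains differ only around N1-C8. For the two ends of the step, the reaction energy in electronic energy between the separate, relaxed molecules of the two sides at ωB97M-V/def2-TZVP//B3LYP-D3(BJ)/def2-SVP in the gas phase on the E-imine path, -8.7 kcal/mol, is lower than that on the Z-imine path, -4.3 kcal/mol.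

Final entry for these notes, the pair of barriers on the geometry level: the barrier in electronic energy above the reactant at its lowest located minimum at B3LYP-D3(BJ)/def2-SVP in the gas phase on the E-imine path, 24.8 kcal/mol, is lower than that on the Z-imine path, 33.8 kcal/mol.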